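What has to be known about this step before any number enters? Its structures, to begin with: `c1cc([C:8]2=[CH:3][CH:1]=[CH:2][CH2:9][S:5]2)co1>>c1cc([C:8](=[S:5])/[CH:3]=[CH:1]\[CH:2]=[CH2:9])co1`. On the left stands a ring of six atoms, one sulfur and five carbons. S5 is bonded to two of those carbons. C9 is a methylene carbon with two hydrogens and no other substituent, and C8 carries a furan ring through one of that ring's carbons. On the right the same furan ring stands on C8, now at the end of an open chain. One bond breaks: S5-C9. As drawn, S5-C8 rises to a double bond, C9-C2 rises to a double bond and C1-C3 rises to a double bond, while C3-C8 drops to a single bond and C2-C1 drops to a single bond.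

The step drawn here, read from left to right, is a six-electron ring opening of a 2H-thiopyran, in which the bond from sulfur to the saturated ring carbon breaks, to an open-chain thiocarbonyl compound with a cis middle double bond.

Where do the structures behind any energy come from? The saddle point and the minima on both sides were optimised at B3LYP-D3(BJ)/def2-SVP, and every other level here is a single point on those structures. What follows is electronic energy at B3LYP-D3(BJ)/def2-SVP in the gas phase, with each barrier counted from the reactant at its lowest located minimum, wherever nothing else is named.

Two questions stay open. What does each further level do to the barrier, and how high is the barrier at each one? Take the shifts for this saddle point in turn. With B3LYP-D3(BJ)/def2-SVP as the reference, M06-2X/6-31G(d)//B3LYP-D3(BJ)/def2-SVP gives a barrier, counted from the reactant at its lowest located minimum, that is 5.6 kcal/mol higher, in electronic energy in the gas phase. With the basis set changed, with B3LYP-D3(BJ)/def2-SVP as the reference, M06-2X/def2-TZVP//B3LYP-D3(BJ)/def2-SVP gives a barrier, counted from the reactant at its lowest located minimum, that is 6.6 kcal/mol higher, in electronic energy in the gas phase. With another functional on that same basis set, with B3LYP-D3(BJ)/def2-SVP as the reference, ωB97X-D/def2-TZVP//B3LYP-D3(BJ)/def2-SVP gives a barrier, counted from the reactant at its lowest located minimum, that is 6.7 kcal/mol higher, in electronic energy in the gas phase.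

A shift gives a difference and leaves the height open. What are the heights themselves? Level after level on the same structures (the saddle point and the minima on both sides, from B3LYP-D3(BJ)/def2-SVP), the barrier in electronic energy above the reactant at its lowest located minimum in the gas phase reads 25.7 kcal/mol at B3LYP-D3(BJ)/def2-SVP, 31.3 kcal/mol at M06-2X/6-31G(d), 32.3 kcal/mol at M06-2X/def2-TZVP and 32.4 kcal/mol at ωB97X-D/def2-TZVP.

That leaves the other end of the step. Where does the open-chain thiocarbonyl compound stand relative to the ring? The level of the geometry assigns a reaction energy of 14.3 kcal/mol at B3LYP-D3(BJ)/def2-SVP in the gas phase, in electronic energy, between the reactant and the product, each at its lowest located minimum. The next single point brings a reaction energy of 18.5 kcal/mol at M06-2X/6-31G(d)//B3LYP-D3(BJ)/def2-SVP in the gas phase, in electronic energy, between the reactant and the product, each at its lowest located minimum. After it comes a reaction energy of 19.3 kcal/mol at M06-2X/def2-TZVP//B3LYP-D3(BJ)/def2-SVP in the gas phase, in electronic energy, between the reactant and the product, each at its lowest located minimum. The series closes with a reaction energy of 19.2 kcal/mol at ωB97X-D/def2-TZVP//B3LYP-D3(BJ)/def2-SVP in the gas phase, in electronic energy, between the reactant and the product, each at its lowest located minimum.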